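Read the reactant `CN(C)[C:6]([O:5][C@H:4](C=O)[CH:1]=[CH2:2])=[CH2:9]` from its oxygen outward. O5 joins two carbon atoms. One is C6, which carries the dimethylamino group and a double bond to the methylene end C9. The other is C4, which carries a formyl group and the vinyl group made of C1 and C2. The six labelled atoms run in a chain from C9 through C6, O5, C4 and C1 to C2.

What must change to reach `CN(C)[C:6](=[O:5])[CH2:9][CH2:2]/[CH:1]=[CH:4]\C=O`? One bond forms and one breaks. C9-C2 is the new bond, and O5-C4 is lost. C6-O5 rises to a double bond, which leaves the dimethylamide group in the product, and C9-C6 drops to a single bond. C4-C1 rises to a double bond next to the formyl group, and C1-C2 drops to a single bond.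

What shape does the saddle point take? The reacting atoms form a ring of six atoms there, a chair, with the formyl group s-cis to the forming C4-C1 double bond. The saddle point and the minima on both sides were optimised at B3LYP-D3(BJ)/def2-SVP in the gas phase; every other level named below is a single point on those geometries.

How high is the barrier, and how does the number depend on the level at which it is evaluated? A convention comes before any energy: unless something else is named, an energy here is an electronic energy at B3LYP-D3(BJ)/def2-SVP in the gas phase, and a barrier is counted from the reactant at its lowest located minimum.

What does leaving out the dispersion term and changing the basis set do? For this saddle point, in electronic energy in the gas phase, the change from B3LYP-D3(BJ)/def2-SVP to B3LYP/6-31G(d)//B3LYP-D3(BJ)/def2-SVP raises the barrier, counted from the reactant at its lowest located minimum, by 2.6 kcal/mol.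

What of another hybrid with the basis set kept? Here, in electronic energy in the gas phase, the change from B3LYP-D3(BJ)/def2-SVP to PBE0-D3(BJ)/def2-SVP//B3LYP-D3(BJ)/def2-SVP raises the barrier, counted from the reactant at its lowest located minimum, by 3.3 kcal/mol.

Two range-separated levels remain. With the basis set of the geometry, in electronic energy in the gas phase, the change from B3LYP-D3(BJ)/def2-SVP to ωB97X-D/def2-SVP//B3LYP-D3(BJ)/def2-SVP raises the barrier, counted from the reactant at its lowest located minimum, by 7.0 kcal/mol. With the triple-zeta basis set, in electronic energy in the gas phase, the change from B3LYP-D3(BJ)/def2-SVP to ωB97M-V/def2-TZVP//B3LYP-D3(BJ)/def2-SVP raises the barrier, counted from the reactant at its lowest located minimum, by 8.3 kcal/mol.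

Now the barriers themselves, in the same order. The geometry's own level yields a barrier in electronic energy above the reactant at its lowest located minimum at B3LYP-D3(BJ)/def2-SVP in the gas phase that comes to 18.7 kcal/mol. Next stands a barrier in electronic energy above the reactant at its lowest located minimum at B3LYP/6-31G(d)//B3LYP-D3(BJ)/def2-SVP in the gas phase that comes to 21.3 kcal/mol. The third level has a barrier in electronic energy above the reactant at its lowest located minimum at PBE0-D3(BJ)/def2-SVP//B3LYP-D3(BJ)/def2-SVP in the gas phase that comes to 22.0 kcal/mol. Then comes a barrier in electronic energy above the reactant at its lowest located minimum at ωB97X-D/def2-SVP//B3LYP-D3(BJ)/def2-SVP in the gas phase that comes to 25.7 kcal/mol. The single point that closes the list has a barrier in electronic energy above the reactant at its lowest located minimum at ωB97M-V/def2-TZVP//B3LYP-D3(BJ)/def2-SVP in the gas phase that comes to 27.0 kcal/mol.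

Where does the product lie relative to the reactant? The calculation finds a -39.7 kcal/mol reaction energy in electronic energy between the separate, relaxed molecules of the two sides at B3LYP-D3(BJ)/def2-SVP in the gas phase. The second level has a -40.7 kcal/mol reaction energy in electronic energy between the separate, relaxed molecules of the two sides at B3LYP/6-31G(d)//B3LYP-D3(BJ)/def2-SVP in the gas phase. After it stands a -41.0 kcal/mol reaction energy in electronic energy between the separate, relaxed molecules of the two sides at PBE0-D3(BJ)/def2-SVP//B3LYP-D3(BJ)/def2-SVP in the gas phase. The fourth level returns a -41.0 kcal/mol reaction energy in electronic energy between the separate, relaxed molecules of the two sides at ωB97X-D/def2-SVP//B3LYP-D3(BJ)/def2-SVP in the gas phase. The remaining level comes out with a -36.4 kcal/mol reaction energy in electronic energy between the separate, relaxed molecules of the two sides at ωB97M-V/def2-TZVP//B3LYP-D3(BJ)/def2-SVP in the gas phase.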